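First thought on seeing `O=C[C:8]1([CH:5]=[O:2])[CH2:6][CH2:1]1>>O=C[C:8]([CH3:6])=[CH2:1].[O+:2]#[C-:5]`: a cyclopropane losing one of its two formyl groups as carbon monoxide. Reading the labels: the ring is C8, C6 and C1, and C8 carries both formyl groups. One of those groups is C5 with H5 and O2. On the product side C6 has become a methyl group, C1 is a methylene end on C8, and the other formyl group stays on C8. So C6-H5 forms, while C5-H5, C6-C1 and C5-C8 break. C8-C1 rises to a double bond, and O2-C5 rises to a triple bond.

The forecaster pictured all of this as one motion, with H5 passing from C5 to C6 as the ring opened. It reasoned that the ring opening and the new conjugated enal would drive the step. It argued that breaking a carbon-hydrogen bond and a carbon-carbon bond at once would be the main cost. It thought that the second formyl group on C8 should lower the barrier through conjugation. For the geometry, the forecaster expected C5-C8 to be stretched but unbroken at the transition state, since it assumed that carbon monoxide would leave only once the hydrogen had largely moved. It pictured H5 roughly midway between C5 and C6. The forecaster concluded that the balance of partly made and partly broken bonds would put the transition state at the centre of the path.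

Energies next: energies are given in electronic energy at ωB97M-V/def2-TZVP//B3LYP-D3(BJ)/def2-SVP in the gas phase, unless something else is named, and a barrier is counted from the minimum at the reactant end of the path. Overall the step has a -2.2 kcal/mol reaction energy in electronic energy between the minima at the two ends of the path at ωB97M-V/def2-TZVP//B3LYP-D3(BJ)/def2-SVP in the gas phase. For the climb, the calculation gives a barrier in electronic energy above the minimum at the reactant end of the path at ωB97M-V/def2-TZVP//B3LYP-D3(BJ)/def2-SVP in the gas phase that comes to 95.3 kcal/mol. The blind forecast of 52.0 kcal/mol for the barrier in electronic energy above the minimum at the reactant end of the path at ωB97M-V/def2-TZVP//B3LYP-D3(BJ)/def2-SVP in the gas phase lies 43.3 kcal/mol under the calculated value.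

Now the saddle point itself, which has a single imaginary frequency of 1242i cm-1. What moves in that mode? Of the stretching of the four forming and breaking bonds in the imaginary mode, C6-H5 makes up 69%; of the stretching of the four forming and breaking bonds in the imaginary mode, C5-H5 makes up 28%.

On to the geometry, starting with the hydrogen. Its old bond goes in with C5-H5 at 1.12 Å at the reactant end of the path and stands at C5-H5 at 1.28 Å at the transition state on the saddle. For its new partner, the product has C6-H5 at 1.10 Å at the product end of the path, and the optimised saddle has C6-H5 at 1.67 Å at the transition state. The forecast of 1.45 Å for C6-H5 is 0.22 Å shorter than the calculated value. At the saddle H5 sits closer to C5 than in the forecaster's roughly midway picture.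

The departing carbon comes next. The starting structure has C5-C8 at 1.49 Å at the reactant end of the path, and the saddle has C5-C8 at 1.78 Å at the transition state. The forecast of 2.05 Å for C5-C8 is 0.27 Å longer than the calculated value.

The ring bond is the remaining one to check: the computed structures give C6-C1 at 1.47 Å at the reactant end of the path and then C6-C1 at 2.30 Å at the transition state.

Charges, and then bonding. The bond orders are of Wiberg's kind, in the IAO basis and the charges are IAO charges, at B3LYP-D3(BJ)/def2-SVP. Atom C6 carries a charge of -0.22 e on C6 at the reactant end of the path, then a charge of -0.33 e on C6 at the transition state. Atom C5 has a charge of 0.26 e on C5 at the reactant end of the path, then a charge of 0.19 e on C5 at the transition state.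

For the hydrogen's two bonds, the saddle has a C6-H5 bond order of 0.28 and a C5-H5 bond order of 0.61. For the two carbon-carbon bonds being cut, it has a C6-C1 bond order of 0.40 and a C5-C8 bond order of 0.58. The remaining two bonds on the list stand at an O2-C5 bond order of 2.06 and a C8-C1 bond order of 1.34.

How far has each bond come? C6-H5 has covered 30% of the way to its product bond order, and C5-H5 has covered 32% of the way to its product bond order. Along the path C5-H5 and C6-H5 change together. C6-C1 has covered 62% of the way to its product bond order at the transition state, and C5-C8 has covered 44% of the way to its product bond order. For this pair, C6-C1 is further along than C5-C8 at the transition state. C5-C8 is in turn further along than either bond to H5, so the guess that the hydrogen would move first does not hold at the saddle. Along the path the bonds change in one stage. On average the four forming and breaking bonds stand at 42% of their change in bond order at the transition state. As for the place of the saddle on the path, the blind forecast that the transition state would be central holds: the transition state is central.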